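What did the forecaster think on seeing `C[NH:1][CH:6](O)/[CH:9]=[C:5](\N)O` next to `C[NH:1][C:5](N)(O)/[CH:9]=[CH:6]\O`? The forecaster pictured a shift of the methylamino nitrogen from one terminus of a three-carbon frame to the other. The forecaster reasoned that the nitrogen would have to bridge both terminal carbons at once.

What do the drawn structures themselves say? In the reactant N1 is bonded to C6, which also bears a hydroxyl group. In the product N1 is bonded to C5, which keeps its amino and hydroxyl groups. C6-N1 breaks and N1-C5 forms. C5-C9 drops to a single bond, and C6-C9 rises to a double bond. The reacting atoms N1, C6, C9 and C5 form a ring of four atoms at the transition state.

How high did the forecaster expect the barrier to be? The forecaster judged a shift of this kind to be electronically awkward, and it thought that the four-membered arrangement would add to the cost. The forecaster argued that the lone pair on the nitrogen could bind both carbons partly at once. It reasoned further that the heteroatom groups on the two terminal carbons would support any positive character on the carbon frame. The forecaster concluded that these features should soften the cost.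

Where did the forecaster expect the transition state to lie, and with what lengths? The forecaster thought that reactant and product would be about equally stable, and it reasoned, mistakenly, that the two termini carry like substituents, when in fact C5 has an amino group where C6 has a hydrogen. The forecaster inferred that the position should be central, with the two carbon-nitrogen bonds expected to be equally long and stretched beyond a normal single bond.

What does the saddle point look like in the calculation? It shows 2.52 Å for N1-C5 and 2.42 Å for C6-N1 at the transition state. For the next numbers, by bond order is meant the Wiberg bond order in the IAO basis, by charge the IAO charge, at B3LYP-D3(BJ)/def2-SVP on the data set's geometries. The calculation gives N1-C5 with a bond order of 0.24 at the transition state and C6-N1 with a bond order of 0.28. Within the carbon frame it gives C5-C9 with a bond order of 1.19 and C6-C9 with a bond order of 1.54. On how far each changing bond has come: N1-C5 has made 24% of its change in bond order, and C6-N1 has made 72% of its change in bond order. For the pair, on average the two forming and breaking bonds stand at 48% of their change in bond order. The charges found there are a charge of -0.68 e on N1, a charge of 0.43 e on C5 and a charge of 0.16 e on C6.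

What do the energies say? On the convention: what follows is electronic energy at B3LYP-D3/TZVP in the gas phase wherever nothing else is named, with each barrier counted from the reactant as the data set optimised it on its own. The RGD1 data set gives the energies, at B3LYP-D3/TZVP; ours, on the set's geometries, are the bond orders and charges, at B3LYP-D3(BJ)/def2-SVP; the set assigned the saddle point to this reaction with a trained classifier, and it reports no path followed from it at a DFT level. The calculation gives a barrier of 62.5 kcal/mol in electronic energy at B3LYP-D3/TZVP in the gas phase (above the reactant as the data set optimised it on its own). Between the two sides it gives a 6.0 kcal/mol reaction energy in electronic energy at B3LYP-D3/TZVP in the gas phase (between the molecules of the two sides, each as the data set optimised it on its own). For the way back it gives a reverse barrier in electronic energy at B3LYP-D3/TZVP in the gas phase (above the product as the data set optimised it on its own) that comes to 56.4 kcal/mol.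

What became of each item? On the barrier: the blind forecast of 42.0 kcal/mol for the barrier in electronic energy at B3LYP-D3/TZVP in the gas phase (above the reactant as the data set optimised it on its own) was 20.5 kcal/mol too low. On the forming bond: the blind forecast of 2.05 Å for N1-C5 at the transition state was 0.47 Å too short. On the breaking bond: the forecast of 2.05 Å for C6-N1 was 0.37 Å too short. On the position of the saddle point: the blind forecast that the transition state would be central holds: the saddle point is central.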